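Seeing `[nH]1nc(cc1)Nc1c(n2[n:9]cccc2n1)-c1nc(nc(NC)c1)C.C[CH2:1][Br:7]>>c1(-c2c(Nc3cc[nH]n3)nc3n2[n+:9]([CH2:1]C)ccc3)cc(nc(C)n1)NC.[Br-:7]`, the forecaster thought of the in-plane lone pair of N9 attacking C1 from the back. In kind, the step is a halide displacement at carbon by a pyridine-type nitrogen. The substrate is a fused bicycle of a five-membered and a six-membered ring, and N9 is the ring nitrogen bonded to its bridgehead nitrogen. In the bromoethane, C1 is the methylene carbon, and it bears Br7. Two bonds change: N9-C1 forms and C1-Br7 breaks. Both reactants are neutral, whereas the products are a ring cation with its positive charge on N9 and a bromide anion.

The forecaster assumed a single concerted step. The forecaster reasoned that charge should separate strongly, so the transition state should lie late. The forecaster argued that the neighbouring bridgehead nitrogen would withdraw somewhat through the sigma framework. The forecaster judged that the fused system and its amino substituent should spread the charge of the developing cation and lower the barrier. The pyrimidine ring near N9 was thought to exact a price from the incoming ethyl group, and that ring might have to twist. The methyl group on C1 was thought to add a further penalty. The forecaster thought bromide a good leaving group that would help. The forecaster concluded with a single figure for the barrier. The forecaster pictured C1-Br7 greatly stretched at the saddle point. The forecaster pictured N9-C1 as fairly short there, while its length should remain above that of the finished bond.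

The energies and coordinates were obtained with OrbMol v2, which is a neural network potential. For the figures below, gas-phase free energy (1 atm, 298 K, Grimme's treatment of low modes) is meant, counted from the complex of both partners, unless said otherwise. The calculation gives this step a barrier of 44.8 kcal/mol. The blind guess of 28.0 kcal/mol for the barrier proved 16.8 kcal/mol too low. The path started from one initial conformer.

The two changing bonds come next, and for them charges and Wiberg bond orders are those of GFN2-xTB. The computed reactant side has C1-Br7 at 1.96 Å at the reactant end, and the product side has N9-C1 measuring 1.49 Å at the product end of the path. Between these two pictures stands the saddle point, which shows N9-C1 measuring 1.91 Å in the transition state. The guess of 2.00 Å for N9-C1 lay 0.09 Å too long. The optimised structure there also has a bond order of 0.45 for N9-C1. On the bromine side, the same structure has a bond order of 0.39 for C1-Br7. The saddle point pairs this with C1-Br7 of length 2.67 Å at the saddle. The forecast of 2.55 Å for C1-Br7 turned out 0.12 Å too short. The potential approximates ωB97M-V in def2-TZVPD.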